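The forecaster saw only the drawn structures, the list of changing bonds, the method and the medium; no energy, no length and no bond order was available to it. The reactant is `CON(C)C(C)=C=O`, written with labels as `C[O:4][N:7](C)[C:8](C)=[C:3]=O`. Its nitrogen N7 carries a methyl group, the methoxy oxygen O4 and the carbon C8. C8 bears a methyl group of its own and is doubly bonded to C3, which is doubly bonded in turn to a terminal oxygen. The product is `C/[N:7]=[C:8](\C)[C:3](=O)[O:4]C`. Reading one drawing against the other, O4 leaves the nitrogen and arrives at C3 with its methyl group still attached. N7-O4 breaks and O4-C3 forms. C8-C3 drops to a single bond, and N7-C8 rises to a double bond. The atoms O4, N7, C8 and C3 are joined in a chain in the reactant, so the new bond closes a ring of four atoms at the transition state.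

From the structures the forecaster reasoned that C3 should accept the migrating oxygen readily. It thought the bond between nitrogen and oxygen to be weak from the outset, and it expected the lone pair on N7 to weaken that bond further. The forecaster argued that the product would trade a cumulated system and a fragile bond between two heteroatoms for an ester group and a carbon-nitrogen double bond, so that a great deal of energy should be released. For the barrier, the forecaster assumed a cost from the small ring and from an ether oxygen that should be a poor nucleophile. It reasoned that the orbitals of the cumulated unit lying in the carbonyl plane would relieve part of that cost, and that the ease of stretching N7-O4 would relieve another part. The barrier was expected to be thermally accessible. The forecaster inferred from the expected energy release that the transition state should come early. It pictured N7-O4 as stretched only somewhat beyond its normal length, while O4-C3 would still be long.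

The geometry comes before the energies. In the optimised reactant the departing bond appears as N7-O4 measuring 1.43 Å at the reactant end of the path, and the saddle point shows N7-O4 measuring 1.81 Å at the transition state. For this breaking bond, the forecast of 1.78 Å for N7-O4 is 0.03 Å shorter than the calculated value and counts as a hit. The other contact of the migrating oxygen appears at the saddle point as O4-C3 measuring 1.88 Å, and the finished ester bond appears as O4-C3 measuring 1.34 Å at the product end of the path. The blind forecast of 1.95 Å for O4-C3 at the transition state is 0.07 Å longer than the calculated value and counts as a hit.

How high does the saddle point lie? As a convention, energies are given in electronic energy at ωB97M-V/def2-TZVP//B3LYP-D3(BJ)/def2-SVP in the gas phase, unless something else is named, and a barrier is counted from the minimum at the reactant end of the path. The path over the four-membered ring has a 33.0 kcal/mol barrier in electronic energy above the minimum at the reactant end of the path at ωB97M-V/def2-TZVP//B3LYP-D3(BJ)/def2-SVP in the gas phase. On the height of the climb, the blind forecast of 27.0 kcal/mol for the barrier in electronic energy above the minimum at the reactant end of the path at ωB97M-V/def2-TZVP//B3LYP-D3(BJ)/def2-SVP in the gas phase lies 6.0 kcal/mol under the calculated value. The other end of the path is reached with a -55.7 kcal/mol reaction energy in electronic energy between the minima at the two ends of the path at ωB97M-V/def2-TZVP//B3LYP-D3(BJ)/def2-SVP in the gas phase.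

There remains the question of how far the bonds have changed at the saddle point. Throughout, bond orders are Wiberg bond orders in the IAO basis and charges are IAO charges, at B3LYP-D3(BJ)/def2-SVP. The calculation finds N7-O4 with a bond order of 0.59 at the transition state and O4-C3 with a bond order of 0.42. In terms of progress, N7-O4 has covered 38% of the way to its product bond order, and O4-C3 has covered 37% of the way to its product bond order. The two bonds of the chain that only change their order appear as C8-C3 with a bond order of 1.41 and N7-C8 with a bond order of 1.22. Along the path the bonds change in one stage. On average the two forming and breaking bonds stand at 38% of their change in bond order at the transition state. Regarding the place of the saddle point on the path, the blind forecast that the transition state would be early holds: this is an early transition state.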